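Can you walk me through this step, from the drawn structures onward: `CC(C)(C)/[CH:6]=[CH:2]/[CH2:8][SiH2:3]C>>CC(C)(C)[C@@H:6]([SiH2:3]C)[CH:2]=[CH2:8]`?

Let us begin with what stands on the reacting atoms. On the left, Si3 carries a methyl group and two hydrogens, and it is bonded to C8, a methylene carbon. C8 is joined to C2, and C2 is double-bonded to C6, which carries the tert-butyl group. On the right, Si3 is bonded to C6, so the silicon now sits on the carbon bearing the tert-butyl group, while C8 has become a methylene end of a double bond to C2.

The step drawn here, read from left to right, is a 1,3-silyl shift of an allylsilane.

Comparing the two sides gives the list of changes. Si3-C6 forms and Si3-C8 breaks. C8-C2 rises to a double bond, and C2-C6 drops to a single bond. That leaves several open questions. How long are the two bonds to silicon at the saddle point? How far has each one come? Where does that point lie between the two ends? How high is the climb, and where does the step finish?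

Take the lengths. The optimised saddle point has 2.33 Å for Si3-C6 and 2.32 Å for Si3-C8 at the transition state. For comparison, the reactant has Si3-C8 at 1.90 Å at the reactant end of the path, and the product has Si3-C6 at 1.92 Å at the product end of the path.

Now for the progress of each bond, where bond orders are Wiberg bond orders in the IAO basis and charges are IAO charges, at B3LYP-D3(BJ)/def2-SVP. In the calculation, Si3-C6 has covered 30% of the way to its product bond order at the transition state, and Si3-C8 has covered 73% of the way to its product bond order. Put as a comparison, at the transition state, Si3-C6 is less advanced than Si3-C8. Across the two bonds, the two forming and breaking bonds have made 51% of their change in bond order on average at the transition state, and this is a central transition state. The carbon chain between the two ends has C8-C2 with a bond order of 1.28 at the transition state and C2-C6 with a bond order of 1.30.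

What about the charge on the atom that moves? The reactant has Si3 with a charge of 0.80 e at the reactant end of the path, and the saddle point has Si3 with a charge of 0.89 e at the transition state.

Is there any intermediate stop along the way? Here, the path has a single stage.

That brings us to the energies, and the level is ωB97M-V/def2-TZVP//B3LYP-D3(BJ)/def2-SVP in the gas phase and the energies are given in electronic energy, unless something else is named; a barrier is counted from the minimum at the reactant end of the path. The climb comes out as a barrier of 48.3 kcal/mol at ωB97M-V/def2-TZVP//B3LYP-D3(BJ)/def2-SVP in the gas phase, in electronic energy, above the minimum at the reactant end of the path. The step finishes with a 3.8 kcal/mol reaction energy at ωB97M-V/def2-TZVP//B3LYP-D3(BJ)/def2-SVP in the gas phase, in electronic energy, between the minima at the two ends of the path.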